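`C[C:5](C)([CH3:1])[N+:2](C)(C)[O-:6]`

The question is which bonds change in this tert-butyl dimethylamine oxide, and what barrier the step carries. The nitrogen N2 bears two methyl groups, the oxygen O6 and a tert-butyl group, joined through its quaternary carbon C5. Next to N2, C5 bears two methyl groups and the methyl carbon C1, and it holds no hydrogen of its own. C1 holds three hydrogens, among them H1. As drawn, N2 has a formal plus charge and O6 a formal minus charge, and the molecule as a whole is neutral. The three methyl groups on C5 are alike as drawn; the labels single out C1 as the carbon that gives up a hydrogen. The step with its labels is `C[C:5](C)([CH3:1])[N+:2](C)(C)[O-:6]>>C[C:5](C)=[CH2:1].C[N:2](C)[OH:6]`. As drawn, from left to right, this step is a Cope elimination. Reading along the drawn bonds, O6 is joined to N2, N2 to C5, C5 to C1 and C1 to H1, so the oxygen and the hydrogen that react stand at the two ends of one chain of atoms. The H1-C1 bond breaks and the H1-O6 bond forms. The C5-N2 bond breaks in the same step, and the molecule parts in two. C1-C5 rises to a double bond. The two methyl groups on N2 and the two on C5 take no part in these changes. One product is isobutene, `[CH2:1]=[C:5](C)C`, in which C1 is now a methylene end. The other is dimethylhydroxylamine, `C[N:2](C)[OH:6]`, in which O6 bears the former H1 and N2 carries no formal charge. Both barriers are electronic energies in the gas phase, counted from the reactant at its lowest located minimum, on geometries from B3LYP-D3(BJ)/def2-SVP. The barrier of this step: 15.6 kcal/mol at B3LYP/def2-SVP; 16.8 kcal/mol at B3LYP-D3(BJ)/def2-SVP; the move, +1.2 kcal/mol. Eight of ten of the 58 steps of its class computed alike show a move between -0.2 kcal/mol and +1.3 kcal/mol, with a median of +0.6 kcal/mol: this step lies inside that span. The barrier at B3LYP/def2-SVP with the class's median added came within 0.8 kcal/mol of the barrier at B3LYP-D3(BJ)/def2-SVP in eight of ten or more of these steps: allow for as much on a next step of the class. For this step the sum is 16.2 kcal/mol and the barrier at B3LYP-D3(BJ)/def2-SVP 16.8 kcal/mol: 0.6 kcal/mol apart, within the allowance; without the median added the miss is 1.2 kcal/mol; this step is itself among the 58 steps counted. On the same geometries the more reliable ωB97M-V/def2-TZVP gives this step a barrier of 27.1 kcal/mol.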